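Two bonds have to break in `COC(=O)[C:1]1=[C:8](C2OCCO2)[N:4](C)[C:2](=[O:5])[C:9]1=O>>COC(=O)[C:1](/[C:8](C1OCCO1)=[N:4]/C)=[C:9]=O.[C-:2]#[O+:5]`: N4-C2 and C2-C9, and no bond forms between atoms that were apart. As drawn, from left to right, this step is a loss of carbon monoxide from a pyrrole-2,3-dione to an imidoylketene. The reactant is a five-membered ring of C1, C8, N4, C2 and C9, with one ring nitrogen, N4, and four ring carbons. C1 and C8 are joined by the ring's double bond. C1 carries the methyl ester group and is bonded to C9; C8 carries a dioxolane ring through that ring's carbon between its two oxygens, and is bonded to N4. N4 bears a methyl group, so it has three carbon neighbours, C8, C2 and the methyl carbon, and no hydrogen. C2 is a ring carbonyl carbon, double-bonded to O5, and stands between N4 and C9. C9 is the other ring carbonyl carbon, its oxygen unlabelled, so the two carbonyl carbons are adjacent and C2-C9 is the bond that links them. Cutting N4-C2 and C2-C9 takes C2 and O5 out of the ring as one unit. That unit leaves as carbon monoxide, where C2-O5 rises to a triple bond. The other product is `C/[N:4]=[C:8](/[C:1](=[C:9]=O)C(=O)OC)C1OCCO1`. N4-C8 rises to a double bond, an imine with the methyl group on N4 and the dioxolane ring on C8. C9-C1 rises to a double bond, and C9 now bears its oxygen and C1 as the central carbon of a ketene. C1-C8 drops to a single bond, and C1 holds the ester group, C8 and C9. Electronic energies in the gas phase, barriers from the reactant at its lowest located minimum; both levels on geometries from B3LYP-D3(BJ)/def2-SVP. This step's barrier reads 48.0 kcal/mol at B3LYP-D3(BJ)/def2-SVP and 43.5 kcal/mol at B3LYP-D3(BJ)/def2-TZVP, a move by -4.5 kcal/mol. In its class, 125 steps computed alike, the same change comes to -5.1 kcal/mol in the median and to between -5.6 kcal/mol and -4.6 kcal/mol in eight of ten: this step lies over the upper end of that span. In eight of ten or more of these steps the class's median, added to the barrier at B3LYP-D3(BJ)/def2-SVP, gave the barrier at B3LYP-D3(BJ)/def2-TZVP to within 0.5 kcal/mol: on a next step of the class computed alike allow for that much. This step's own sum, 42.9 kcal/mol, misses its barrier at B3LYP-D3(BJ)/def2-TZVP by 0.6 kcal/mol: more than the allowance; without the median added the miss is 4.5 kcal/mol; this step is itself among the 125 steps counted.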